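`CS(=O)(=O)[N:6]=[N+:1]=[N-:5].C/[CH:9]=[CH:4]\OC(F)(F)F`

Two bonds have to be made in this case, N6-C4 and N5-C9, and the reaction that makes them is drawn like this: `CS(=O)(=O)[N:6]=[N+:1]=[N-:5].C/[CH:9]=[CH:4]\OC(F)(F)F>>CS(=O)(=O)[N:6]1[N:1]=[N:5][C@@H:9](C)[C@H:4]1OC(F)(F)F`. The step drawn here, read from left to right, is a 1,3-dipolar cycloaddition of an azide to an alkene. Read the left side with me. In the azide, N6 carries the methylsulfonyl group, N1 stands in the middle of the nitrogen chain, and N5 is its terminal atom. In the alkene, C4 carries the trifluoromethoxy group through its oxygen, and C9 carries the methyl group. Now go to the right side. N6 is joined to C4 and N5 is joined to C9, so the chain of three nitrogens and the two alkene carbons close into a ring of five atoms: N6, N1, N5, C9 and C4. No bond is drawn as breaking. What you do see is this: N6-N1 drops to a single bond, and C4-C9 drops to a single bond. The methylsulfonyl group stays on N6, the trifluoromethoxy group stays on C4, and the methyl group stays on C9, so you can tell each of these ring atoms by what it carries.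

Now we walk the path, and you need to know what the numbers mean. The setting, unless another is named: electronic energy, B3LYP-D3(BJ)/def2-SVP, the gas phase, with a barrier measured from the complex of the two partners. Throughout, the charges are IAO charges and the bond orders are of Wiberg's kind, in the IAO basis.

Put your eye on N6-C4 and N5-C9, the two labels to keep watching. 4% of the way along the stretch of the path in which the bonds change, the electronic energy at B3LYP-D3(BJ)/def2-SVP in the gas phase lies 12.5 kcal/mol above the complex of the two partners; N6-C4 measures 2.53 Å (bond order 0.06), N5-C9 measures 2.48 Å (0.07).

You have the structures and the two forming bonds in mind, so take the open points one at a time. Where does the transition state lie? The transition state is reached at 41% of the stretch of the path in which the bonds change. How high does it stand? The calculation gives a barrier that comes to 22.1 kcal/mol above the complex of the two partners, in electronic energy at B3LYP-D3(BJ)/def2-SVP in the gas phase. Beside it comes a barrier that comes to 27.1 kcal/mol above the complex of the two partners, in electronic energy at ωB97M-V/def2-TZVP//B3LYP-D3(BJ)/def2-SVP in the gas phase.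

How far have the forming bonds come there? Early or late is judged here by the bond orders: on average the two forming bonds have come 37% of their way at the transition state (early under 40%, late over 60%), which makes it early; the place on the way, in per cent of the stretch, is a second measure.

Do N6-C4 and N5-C9 change together or one after the other? Along the path N5-C9 changes before N6-C4. Take each bond on its own, N5-C9 and then N6-C4. N5-C9 reaches half of its change at 45% of the stretch of the path in which the bonds change, and N6-C4 reaches half of its change at 61% of that stretch. And at the saddle point, which of the two new bonds has come further? At the transition state, N6-C4 is less advanced than N5-C9. Along the path the bonds change in one stage.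

Go back to N6-C4 and N5-C9 once more, now on the far side of the transition state. 49% of the way along the stretch of the path in which the bonds change, the electronic energy at B3LYP-D3(BJ)/def2-SVP in the gas phase lies 21.3 kcal/mol above the complex of the two partners; N6-C4 measures 2.15 Å (bond order 0.37), N5-C9 measures 1.91 Å (0.55). The path goes on beyond the point at 49% of that stretch: the energy there is still 39.0 kcal/mol above the minimum at the product end of the path. For the step as a whole, the calculation finds a reaction energy that comes to -17.7 kcal/mol between the minima at the two ends of the path, in electronic energy at B3LYP-D3(BJ)/def2-SVP in the gas phase.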